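The forecaster reasoned that the step is a shift of a saturated carbon from one end of a three-carbon unit to the other. The drawn structures give the frame for that thought. The reactant `C[CH:2]([CH:7]=[C:6]=O)[CH:9](C)O` carries a ketene group whose central carbon is C6; C6 is doubly bonded to C7, C7 is singly bonded to C2, and C2 bears a methyl group and the carbon C9, which itself holds a methyl group and a hydroxyl group. The product `C/[CH:2]=[CH:7]/[C:6](=O)[CH:9](C)O` is a ketone in which C9 is bonded to the carbonyl carbon C6. Between the two pictures C9-C2 breaks and C9-C6 forms. C6-C7 drops to a single bond, and C7-C2 rises to a double bond. The reacting atoms C9, C2, C7 and C6 form a ring of four atoms at the transition state.

The forecaster pictured C9 bridging C2 and C6 at the saddle point, partly bonded to both. It reasoned that a saturated carbon would overlap only weakly with either terminus. The forecaster judged that the methyl and hydroxyl groups on C9 would stabilise the migrating centre only slightly, since it saw no true cation or radical to delocalise. It thought that the central ketene carbon might help somewhat by accepting the incoming bond, but it expected the barrier to remain large. On geometry, the forecaster argued that both partial bonds should be long and weak, since they share the same migrating carbon. It expected the breaking bond to be stretched and the forming bond to be the longer of the two. The forecaster assumed that the reorganisation of the pi system would be at its middle stage, so it expected a central transition state.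

The geometry of the saddle point comes next. The calculation gives 2.44 Å for C9-C2 and 2.36 Å for C9-C6 at the transition state. The forecaster's guess that the forming bond would be the longer of the two does not hold. For the bonding, the bond orders are of Wiberg's kind, in the IAO basis and the charges are IAO charges, at B3LYP-D3(BJ)/def2-SVP on the data set's geometries. The two bonds to the migrating carbon appear as C9-C2 with a bond order of 0.36 at the transition state and C9-C6 with a bond order of 0.30. The three-carbon backbone shows C6-C7 with a bond order of 1.49 and C7-C2 with a bond order of 1.28. On how far each bond to C9 has changed: C9-C2 stands at 63% of its change in bond order, and C9-C6 stands at 31% of its change in bond order. The calculation also finds that on average the two forming and breaking bonds stand at 47% of their change in bond order. The charges at the three carbons of the shift are -0.03 e on C9, 0.36 e on C6 and -0.04 e on C2.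

The question of height remains, and for it a convention is needed: barriers are counted from the reactant as the data set optimised it on its own; unless something else is named they are given in electronic energy, in the gas phase, at B3LYP-D3/TZVP. Bond orders and charges are ours, at B3LYP-D3(BJ)/def2-SVP on the geometries of the RGD1 data set; the energies are that set's own, at B3LYP-D3/TZVP; the set assigned the saddle point to this reaction with a trained classifier, and it reports no path followed from it at a DFT level. The data set lists this step in the opposite direction: the side told here as the reactant is the one that it lists as the product, and the barrier told here is counted from the data set's own energies of the saddle point and of that side. For the shift of C9 the calculation gives a 75.3 kcal/mol barrier in electronic energy at B3LYP-D3/TZVP in the gas phase (above the reactant as the data set optimised it on its own). The two sides are separated by a reaction energy in electronic energy at B3LYP-D3/TZVP in the gas phase (between the molecules of the two sides, each as the data set optimised it on its own) that comes to -5.3 kcal/mol. For the back reaction the calculation gives a reverse barrier in electronic energy at B3LYP-D3/TZVP in the gas phase (above the product as the data set optimised it on its own) that comes to 80.5 kcal/mol.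

The verdicts can now be placed item by item. On the barrier: the blind forecast of 48.0 kcal/mol for the barrier in electronic energy at B3LYP-D3/TZVP in the gas phase (above the reactant as the data set optimised it on its own) came out 27.3 kcal/mol too low. On the breaking bond: the blind forecast of 2.15 Å for C9-C2 at the transition state came out 0.29 Å too short. On the forming bond: the forecast of 2.25 Å for C9-C6 came out 0.11 Å too short, which counts as a hit. On the position of the saddle point: the blind forecast that the transition state would be central holds: the transition state is central.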